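`CN[C:9](N)=[N+:2]=[CH-:7].C[CH3:5]`

The bonds that change lie in a ring of five atoms: C7, N2 and C9 from one partner, C5 and H5 from the other. The first partner is `CN[C:9](N)=[N+:2]=[CH-:7]`. In it C7 carries the formal negative charge, N2 the positive one, and C9 is drawn with a double bond to N2 while it also holds an amino group and a methylamino group. The second partner is plain ethane, `C[CH3:5]`, which offers one carbon, C5, and one of the hydrogens on it, H5. The product is `CN[CH:9](N)/[N:2]=[CH:7]\[CH2:5]C`, an open chain, so the ring exists only while the atoms trade places.

Reading the two sides against each other gives the list of changes. C5-C7 forms, and the ethyl group ends up on what was the carbanion end. C9-H5 forms, which puts the hydrogen on the carbon between the two amine nitrogens. C5-H5 breaks. C9-N2 drops to a single bond. The formal charges on C7 and N2 are gone in the product, and the double bond now stands between N2 and C7.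

For someone who wants to picture this step, three things are open. Where along the way does the transition state lie? Does the hydrogen move on its own schedule, or do the two new bonds keep pace at the top? And how high is the climb for cutting into an unactivated alkane in this manner?

Two conventions are needed to follow the path. On the bonds, by bond order is meant the Wiberg bond order in the IAO basis. On the energies, what follows is electronic energy at B3LYP-D3(BJ)/def2-SVP in the gas phase wherever nothing else is named, with each barrier counted from the complex of the two partners.

The place to look on the way up is H5, which sits between its old carbon and its new one, with C7 next to C5 in the ring. In the calculation, 24% into the stretch of the path in which the bonds change, the electronic energy at B3LYP-D3(BJ)/def2-SVP in the gas phase stands at 44.5 kcal/mol above the complex of the two partners; C5-C7 is 2.48 Å long (bond order 0.24), C9-H5 is 1.41 Å long (0.37), C5-H5 is 1.32 Å long (0.58).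

The top of the hill is the next thing to locate. Along the computed path, the transition state comes at 28% of the stretch of the path in which the bonds change. As for its character, judged by how far the bond changes have come, the transition state is central. Which of the two new bonds has come further there? The bond orders settle that: at the transition state, C5-C7 is less advanced than C9-H5. Is there a resting place anywhere between the partners and the product? According to the energy profile, the path has a single stage.

Now the height. The path's own top gives a barrier in electronic energy above the complex of the two partners at B3LYP-D3(BJ)/def2-SVP in the gas phase that comes to 46.0 kcal/mol. A single-point energy on the same geometries returns a barrier in electronic energy above the complex of the two partners at ωB97M-V/def2-TZVP//B3LYP-D3(BJ)/def2-SVP in the gas phase that comes to 47.7 kcal/mol.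

What remains is the product end of the stretch, where the thing to check is the distance between C5 and C7 and what is left of the old link between C5 and H5. At that end, 99% into the stretch of the path in which the bonds change, the electronic energy at B3LYP-D3(BJ)/def2-SVP in the gas phase stands at 4.2 kcal/mol above the complex of the two partners; C5-C7 is 1.85 Å long (bond order 0.89), C9-H5 is 1.08 Å long (0.90), C5-H5 is 1.97 Å long (0.02).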